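In the cycloaddition `C[C:8]#[N+:9][O-:5].CC(=O)/[CH:1]=[CH:2]/N(C)C>>CC(=O)[C@@H:1]1[C:8](C)=[N:9][O:5][C@H:2]1N(C)C`, two bonds have to be made: C8-C1 and O5-C2. No bond breaks. C8-N9 drops to a double bond and C1-C2 drops to a single bond. The three-atom reactant `C[C:8]#[N+:9][O-:5]` is a nitrile oxide, with a methyl group on C8, a triple bond from C8 to N9 and a single bond from N9 to O5; N9 bears a formal positive charge and O5 a formal negative charge. The two-carbon reactant `CC(=O)/[CH:1]=[CH:2]/N(C)C` carries an acetyl group on C1 and a dimethylamino group on C2, and these two groups stand trans across the double bond between C1 and C2. Each of C1 and C2 also bears one hydrogen. The ends of the three-atom chain are C8 and O5, and these are the atoms that gain a new partner. C8 pairs with C1, the carbon with the acetyl group, and O5 pairs with C2, the carbon with the dimethylamino group. The product `CC(=O)[C@@H:1]1[C:8](C)=[N:9][O:5][C@H:2]1N(C)C` contains a ring of five atoms, running C1, C8, N9, O5, C2 and back to C1. In this ring C8 keeps its methyl group and has three neighbours, with N9 joined to it by the one double bond of the ring. C2 ends up bonded to both O5 and the nitrogen of the dimethylamino group, and C1, bonded to C8, holds the acetyl group. The formal charges on N9 and O5 are gone in the product, which is drawn neutral at every atom. No hydrogen moves: C1 and C2 each still carry theirs, and each is a stereocentre in the product, drawn with a defined configuration. Every atom of the two reactants is found in the product, so the reaction is a plain addition with nothing lost. C8-C1 and O5-C2 form in the same step, through one saddle point. At that saddle point the reacting atoms C1, C8, N9, O5 and C2 form a ring of five atoms, and the carbonyl of the acetyl group is s-trans to the reacting C1-C2 double bond. Energies are electronic, at B3LYP-D3(BJ)/def2-SVP; the barrier is counted from the complex of the two partners; each number in a solvent rests on single points at the gas-phase geometries and is set against the gas phase; 0.5 kcal/mol or less counts as about the same. For this step the calculation gives a barrier of 15.1 kcal/mol in the gas phase. For acetonitrile, the conductor-like model lowers the barrier by 0.7 kcal/mol; SMD lowers it by 0.3 kcal/mol: the second counts as about the same as in the gas phase. For toluene, the conductor-like model lowers the barrier by 0.4 kcal/mol; SMD raises it by 0.5 kcal/mol: both count as about the same as in the gas phase. Between the two solvents in the conductor-like model the barrier differs by 0.3 kcal/mol, which counts as about the same. By charge is meant the IAO charge. The labelled atoms are C8, N9 and O5 of the nitrile oxide and C1 and C2 of the carbon-carbon double bond; at them C8-C1 and O5-C2 form, C8-N9 drops to a double bond and C1-C2 drops to a single bond. At the transition state the labelled atoms bear 0.13 e less charge, signs aside, than at the reactant end of the path. In every 100 steps computed alike whose labelled atoms bear over 0.10 e less charge, signs aside, at the transition state, acetonitrile in the conductor-like model lowers the barrier in 31, raises it in 33 and leaves it about the same in 36: this step belongs to the 31 with the lower barrier; in SMD acetonitrile leaves this step's barrier about the same.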